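`CC[C:6](C)=[C:8]=O.C[C:1]1=[CH:4]C1`

You are looking for two new bonds, C6-C1 and C8-C4, and you find them in this reaction: `CC[C:6](C)=[C:8]=O.C[C:1]1=[CH:4]C1>>CC[C@:6]1(C)[C:8](=O)[C@H:4]2C[C@@:1]12C`. The step drawn here, read from left to right, is a [2+2] cycloaddition of a ketene with an alkene to a cyclobutanone.

What stands on the left? Two separate molecules. In the ketene, a chain of two adjacent double bonds runs from C6 through C8 to the oxygen. The alkene is a three-membered carbon ring, and its double bond lies inside that ring, between C1 and C4.

What stands on the right? One molecule with two rings, a four-membered ring and a three-membered ring, sharing one edge.

Now you can pair the atoms. Which carbon meets which? C6, the ketene carbon with a methyl and an ethyl group, bonds to C1, the ring carbon with a methyl group. C8, the ketene carbon with the oxygen, bonds to C4, the ring carbon with a hydrogen.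

And what becomes of the double bonds between these atoms? C6-C8 drops to a single bond, and C4-C1 drops to a single bond. C4-C1 is the edge that the two rings share.

The product is drawn with a defined configuration at three carbons: C6, C4 and C1.

Throughout this class two molecules become one; each reaction energy is the difference between the separate, relaxed molecules of the two sides: what the product side has, less what the reactant side has; everything here is at B3LYP-D3(BJ)/def2-SVP in the gas phase, the geometries and harmonic frequencies too; free energies are for ideal gases at 298.15 K, each species at 1 atm. In electronic energy the reaction energy is -53.4 kcal/mol, in free energy -34.2 kcal/mol: this step's correction comes to +19.2 kcal/mol. +15.9 kcal/mol is the entropy term by itself: two freely moving molecules have become one, which trades translation and rotation for vibration; the rest of the correction, +3.3 kcal/mol, is zero-point energy and thermal enthalpy. Across all classes, over 22,021 computed steps in which two molecules become one (none larger than 28 non-hydrogen atoms), the median of the corrections is +18.1 kcal/mol and four in five fall between +16.1 kcal/mol and +19.7 kcal/mol; where no class is known, add 18.1 kcal/mol to the electronic reaction energy and keep a margin of 2.0 kcal/mol. The margin is too narrow for some kinds of joining, though, whose correction is only about 15 kcal/mol. Among 85 counted steps of this class the median correction is +17.1 kcal/mol; +16.0 kcal/mol to +18.3 kcal/mol holds four in five; this step's own correction lies over that range. The reaction energy in free energy of a further step of this class is estimated by its electronic reaction energy plus 17.1 kcal/mol, the margin being 1.2 kcal/mol, that range's farthest reach from its median; a margin here is on the correction alone, not on the reaction energy's own accuracy. Worked on this step, the rule by the count of molecules gives -35.3 kcal/mol; computed: -34.2 kcal/mol; 1.1 kcal/mol apart, inside the count's margin of 2.0 kcal/mol. By the class's median, -53.4 kcal/mol plus 17.1 kcal/mol, the estimate for this step is -36.3 kcal/mol: a gap of 2.1 kcal/mol to the computed -34.2 kcal/mol, outside the class's margin of 1.2 kcal/mol; of the two the rule by the count of molecules lands nearer.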